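`CC(=O)O/[CH:5]=[CH:3]/[CH:8]=[CH2:4].C[C:7](c1ccccc1)=[S:1]`

You have to make C5-C7 and C4-S1 in this reaction: `CC(=O)O/[CH:5]=[CH:3]/[CH:8]=[CH2:4].C[C:7](c1ccccc1)=[S:1]>>CC(=O)O[C@H:5]1[CH:3]=[CH:8][CH2:4][S:1][C@:7]1(C)c1ccccc1`. As drawn, from left to right, this step is a hetero-Diels-Alder reaction of a diene with a thiocarbonyl compound.

What are the two molecules? The diene is `[CH2:4]=[CH:8]/[CH:3]=[CH:5]/OC(C)=O`, a chain of four carbons running C5, C3, C8, C4, with double bonds between C5 and C3 and between C8 and C4. C5 carries one hydrogen and an acetoxy group, attached through its ester oxygen, and C4 is a methylene end. The partner is `C[C:7](=[S:1])c1ccccc1`, whose C7 carries a methyl group and a phenyl group and is double-bonded to S1.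

Which end meets which atom? The acetoxy-bearing carbon C5 takes the carbon C7, and the methylene end C4 takes the sulfur S1. What has to be broken? No pair of atoms comes apart. C5-C3 drops to a single bond, C8-C4 drops to a single bond, C7-S1 drops to a single bond, and C3-C8 rises to a double bond.

What is new in the product, `CC(=O)O[C@H:5]1[CH:3]=[CH:8][CH2:4][S:1][C@:7]1(C)c1ccccc1`? It has a six-membered ring closed through S1. C5 now bears the acetoxy group and one hydrogen beside its ring bonds, C7 bears the methyl and phenyl groups beside its ring bonds, and both are stereocentres as drawn. What shape does the saddle point take? The reacting atoms form a ring of six atoms there, exo, with phenyl as the reference group.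

Both barriers start from the separated molecules; B3LYP-D3(BJ)/def2-SVP, gas phase, is the level of geometries, harmonic frequencies and energies alike; in this class two molecules meet at the saddle point. At absolute zero the vibrations still hold energy, the zero-point energy; its change up to the saddle point corrects the electronic barrier. In electronic energy the barrier is 3.2 kcal/mol, with zero-point energy 4.6 kcal/mol: this step's correction comes to +1.4 kcal/mol. The corrections of 148 counted steps of the class have a median of +1.4 kcal/mol; four fifths lie from +0.9 kcal/mol to +1.8 kcal/mol; the step told here lies inside that range. Adding 1.4 kcal/mol to the electronic barrier of each of these steps gave the one with zero-point energy to within 0.5 kcal/mol in at least four cases in five: the margin to keep. Applied here the rule yields 4.6 kcal/mol, the calculation 4.6 kcal/mol; that leaves 0.0 kcal/mol, which is inside the margin.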